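Problem. Two neutral molecules, `[H]/N=C/OC` and `CC(N)N`, exchange two hydrogen atoms in the step `[H]/[N:1]=[CH:2]/OC.C[CH:7](N)[NH2:3]>>[H]/[N:3]=[C:7](\C)N.CO[CH2:2][NH2:1]`. How high is the barrier, and which of the two forming bonds, H7-C2 or H3-N1, is further along at the transition state? On the convention of the answer: what follows is electronic energy at B3LYP-D3/TZVP in the gas phase wherever nothing else is named, with each barrier counted from the separate reactants, each as the data set optimised it on its own. The RGD1 data set reports no path followed from this saddle point at a DFT level; it assigned the saddle point to this reaction with a trained classifier; the energies, at B3LYP-D3/TZVP, are the set's own, and the bond orders and charges are ours, at B3LYP-D3(BJ)/def2-SVP on the set's geometries.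

Solution. The structures are read before any number. In `C[CH:7](N)[NH2:3]` the carbon C7 carries a methyl group, two amino groups and the hydrogen H7, and the amino nitrogen N3 carries H3. In `[H]/[N:1]=[CH:2]/OC` the nitrogen N1 is doubly bonded to C2, and C2 carries a methoxy group. On the product side the former H7 sits on C2 and the former H3 sits on N1. Four bonds to hydrogen are therefore involved: C7-H7 breaks, N3-H3 breaks, H7-C2 forms and H3-N1 forms. In the drawn products C7-N3 rises to a double bond and C2-N1 drops to a single bond. The six atoms N3, H3, N1, C2, H7 and C7 make up the ring of the transition state.

What would one expect from the structures alone? The forecaster pictured H3 as a proton going to the imine nitrogen and H7 as a hydrogen with hydride character going to C2. It reasoned that the second amino group on C7 should make H7 easy to release. The forecaster thought that the methoxy group should make C2 a poorer partner for H7, which should add something to the barrier. It reasoned that moving both hydrogens in one cyclic arrangement should be costly, while the stability of the emerging product with the new double bond should moderate that cost. For the geometry, the forecaster expected the shift between the two nitrogens to be close to symmetric. It expected the shift between the two carbons to be less advanced, so that H7-C2 should be the longer of the two forming bonds.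

The height of the barrier is the first question. The calculation gives a barrier in electronic energy at B3LYP-D3/TZVP in the gas phase (above the separate reactants, each as the data set optimised it on its own) that comes to 37.3 kcal/mol. On the barrier: the blind forecast of 30.0 kcal/mol for the barrier in electronic energy at B3LYP-D3/TZVP in the gas phase (above the separate reactants, each as the data set optimised it on its own) came out 7.3 kcal/mol too low. For the balance between the two sides the calculation gives a reaction energy in electronic energy at B3LYP-D3/TZVP in the gas phase (between the molecules of the two sides, each as the data set optimised it on its own) that comes to -4.4 kcal/mol. The way back then has a 41.7 kcal/mol reverse barrier in electronic energy at B3LYP-D3/TZVP in the gas phase (above the separate products, each as the data set optimised it on its own).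

The second question concerns the geometry of the ring. The calculation gives 1.31 Å for H7-C2 and 1.43 Å for H3-N1 and 1.46 Å for C7-H7 and 1.18 Å for N3-H3 at the transition state. On the carbon-hydrogen contact: the forecast of 1.45 Å for H7-C2 came out 0.14 Å too long, which counts as a hit. On the nitrogen-hydrogen contact: the forecast of 1.30 Å for H3-N1 came out 0.13 Å too short, which counts as a hit.

Distances to carbon and to nitrogen are not on one scale, and bond orders serve for the comparison; bond orders are Wiberg bond orders in the IAO basis and charges are IAO charges, at B3LYP-D3(BJ)/def2-SVP on the data set's geometries. On the two forming bonds: the bond order of H3-N1 at the transition state, 0.35, is smaller than that of H7-C2, 0.53. On the two breaking bonds: the bond order of N3-H3 at the transition state, 0.57, is larger than that of C7-H7, 0.37. By both distance and bond order, the shift between the nitrogens is less symmetric than forecast, with H3 still nearer to N3. As shares of the change between the two sides, H7-C2 has made 58% of its change in bond order at the transition state, and H3-N1 has made 37% of its change in bond order. The guess that the shift between the carbons would be less advanced, with H7-C2 the longer forming bond, did not hold. For the hydrogen between the carbons, C7-H7 and H7-C2 are about equally far along at the transition state. The skeleton of the ring shows a bond order of 1.30 for C7-N3 at the transition state and a bond order of 1.37 for C2-N1. The character of the two hydrogens can be read from the charges, where the calculation gives H7 with a charge of 0.05 e and H3 with a charge of 0.23 e. Over the whole ring, the four forming and breaking bonds have made 48% of their change in bond order on average, and the saddle point is central.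

The answer: a barrier of 37.3 kcal/mol in electronic energy at B3LYP-D3/TZVP in the gas phase (above the separate reactants, each as the data set optimised it on its own); H7-C2 further along than H3-N1 at the transition state. A second calculation, at the more reliable ωB97M-V/def2-TZVP//B3LYP-D3(BJ)/def2-SVP and with each molecule at its lowest located minimum, gives this step a forward barrier of 44.7 kcal/mol.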